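`CC(C)(C)S[C@@:4]1([F:2])C=CC([N+](=O)[O-])=C[N-]1`

I start with C4. It is a ring carbon with four neighbours: F2, the sulfur of the tert-butylthio group, the ring nitrogen and a carbon of a carbon-carbon double bond. The ring nitrogen next to it bears the formal negative charge. The nitro group stands on the ring carbon opposite C4. The ring has six atoms.

I write the step down as drawn: `CC(C)(C)S[C@@:4]1([F:2])C=CC([N+](=O)[O-])=C[N-]1>>CC(C)(C)S[c:4]1ccc([N+](=O)[O-])cn1.[F-:2]`. One bond changes: C4-F2 breaks. Fluoride leaves as an anion. The tert-butylthio group stays on C4, and the ring is left neutral.

As drawn, from left to right, this step is an elimination step of a nucleophilic aromatic substitution (the halide leaves the sigma complex).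

What would one expect from these structures alone? The forecaster pictured a negative charge spread over the ring nitrogen, the diene fragment and the nitro group. The forecaster reasoned that this charge sat close to C4 already. Pushing it into the breaking bond should then take little reorganization. The strength of the carbon-fluorine bond would resist the heterolysis, but the driving force of regaining an aromatic ring should count against that. For the two ends of the step, the forecaster weighed a neutral, strongly conjugated product and a fluoride stabilized by the medium against the lost bond and the bare anion. It concluded that the net change should be clearly downhill.

Now I need numbers, so I fix what they mean. Unless the sentence names something else, read every energy as electronic energy at ωB97M-V/def2-TZVP on geometries from B3LYP-D3(BJ)/ma-def2-SVP (with p functions on hydrogen) in a conductor-like polarizable continuum model of dimethyl sulfoxide and every barrier as measured from the reactant at its lowest located minimum; the geometries were optimised in that medium too.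

I begin with the bare electronic energy. For this step the calculation finds a barrier of 4.9 kcal/mol at ωB97M-V/def2-TZVP//B3LYP-D3(BJ)/ma-def2-SVP (with p functions on hydrogen) in a conductor-like polarizable continuum model of dimethyl sulfoxide, in electronic energy, above the reactant at its lowest located minimum. On the height of the saddle point, the blind forecast of 5.0 kcal/mol for the barrier in electronic energy above the reactant at its lowest located minimum at ωB97M-V/def2-TZVP//B3LYP-D3(BJ)/ma-def2-SVP (with p functions on hydrogen) in a conductor-like polarizable continuum model of dimethyl sulfoxide came out 0.1 kcal/mol too high, which counts as a hit.

I take the kinds of energy one at a time. With zero-point energy included, I have a barrier of 4.1 kcal/mol at ωB97M-V/def2-TZVP//B3LYP-D3(BJ)/ma-def2-SVP (with p functions on hydrogen) in a conductor-like polarizable continuum model of dimethyl sulfoxide, in electronic energy with zero-point energy, above the reactant at its lowest located minimum. Enthalpy is next, and there I write down a barrier of 4.1 kcal/mol at ωB97M-V/def2-TZVP//B3LYP-D3(BJ)/ma-def2-SVP (with p functions on hydrogen) in a conductor-like polarizable continuum model of dimethyl sulfoxide, in enthalpy, above the reactant at its lowest located minimum.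

The free energy of activation is the gap in free energy between the saddle point and the reactant.

I take the harmonic treatment, and it gives a barrier of 4.5 kcal/mol at ωB97M-V/def2-TZVP//B3LYP-D3(BJ)/ma-def2-SVP (with p functions on hydrogen) in a conductor-like polarizable continuum model of dimethyl sulfoxide, in free energy (harmonic, 1 atm), above the reactant at its lowest located minimum. Going from electronic energy to free energy (harmonic, 1 atm) at B3LYP-D3(BJ)/ma-def2-SVP (with p functions on hydrogen) in a conductor-like polarizable continuum model of dimethyl sulfoxide moves the barrier, counted from the reactant at its lowest located minimum, by 0.4 kcal/mol: the two values count as about the same.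

The low modes come next. Treated after Grimme, they give a barrier of 4.2 kcal/mol at ωB97M-V/def2-TZVP//B3LYP-D3(BJ)/ma-def2-SVP (with p functions on hydrogen) in a conductor-like polarizable continuum model of dimethyl sulfoxide, in free energy (low modes after Grimme, 1 atm), above the reactant at its lowest located minimum.

That leaves the standard state. For the harmonic treatment I note a barrier of 4.5 kcal/mol at ωB97M-V/def2-TZVP//B3LYP-D3(BJ)/ma-def2-SVP (with p functions on hydrogen) in a conductor-like polarizable continuum model of dimethyl sulfoxide, in free energy (harmonic, 1 M), above the reactant at its lowest located minimum. For the Grimme treatment I note a barrier of 4.2 kcal/mol at ωB97M-V/def2-TZVP//B3LYP-D3(BJ)/ma-def2-SVP (with p functions on hydrogen) in a conductor-like polarizable continuum model of dimethyl sulfoxide, in free energy (low modes after Grimme, 1 M), above the reactant at its lowest located minimum.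

Where does the step lead? The path ends with a reaction energy of -4.7 kcal/mol at ωB97M-V/def2-TZVP//B3LYP-D3(BJ)/ma-def2-SVP (with p functions on hydrogen) in a conductor-like polarizable continuum model of dimethyl sulfoxide, in electronic energy, between the minima at the two ends of the path. Its minima also show a reaction energy of -12.9 kcal/mol at B3LYP-D3(BJ)/ma-def2-SVP (with p functions on hydrogen) in a conductor-like polarizable continuum model of dimethyl sulfoxide, in electronic energy, between the minima at the two ends of the path. The separate molecules show a reaction energy of -0.7 kcal/mol at ωB97M-V/def2-TZVP//B3LYP-D3(BJ)/ma-def2-SVP (with p functions on hydrogen) in a conductor-like polarizable continuum model of dimethyl sulfoxide, in electronic energy, between the separate, relaxed molecules of the two sides. The blind forecast of -14.0 kcal/mol for the reaction energy in electronic energy between the separate, relaxed molecules of the two sides at ωB97M-V/def2-TZVP//B3LYP-D3(BJ)/ma-def2-SVP (with p functions on hydrogen) in a conductor-like polarizable continuum model of dimethyl sulfoxide came out 13.3 kcal/mol too low.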